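Which bonds have to be made, and which broken, in `CC/[N:7]=[N+:1](\C)[N-:4]C(C)=O.C[CH:8]=[CH2:6]>>CC[N:7]1[N:1](C)[N:4](C(C)=O)[C@@H:8](C)[CH2:6]1`?

The step drawn here, read from left to right, is a 1,3-dipolar cycloaddition of an azimine to an alkene.

The two bonds to be made are N7-C6 and N4-C8. Each joins an end of the azimine `CC/[N:7]=[N+:1](\C)[N-:4]C(C)=O` to an end of the alkene `C[CH:8]=[CH2:6]`. No bond between the reacting atoms is broken outright. N7-N1, drawn double in the azimine, drops to a single bond. C6-C8, the double bond of the alkene, drops to a single bond.

What does the azimine bring to these atoms? It is a chain of three nitrogens, N7, N1 and N4, and each of them bears one carbon group. N7 is an end of the chain and bears an ethyl group, attached through its methylene carbon. N1 is the middle atom, bears a methyl group and carries the formal positive charge. N4 is the other end, carries the formal negative charge and bears an acetyl group. The carbonyl carbon of that group is bonded directly to N4, and it holds a methyl group and a doubly bonded oxygen.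

What does the alkene bring? It has three carbons. C6 is a methylene end with two hydrogens. C8 holds one hydrogen and a methyl group.

Which end meets which? As drawn, N7, with its ethyl group, bonds to the methylene end C6. N4, with its acetyl group, bonds to C8, with its methyl group.

What stands at the end of the step? The product `CC[N:7]1[CH2:6][C@H:8](C)[N:4](C(C)=O)[N:1]1C` is a ring of five atoms, three nitrogens and two carbons, and it carries no formal charges. Going round it from N7, the atoms are N1, N4, C8 and C6, and C6 is bonded back to N7. Every group stays on its atom: the ethyl group on N7, the methyl group on N1, the acetyl group on N4 and the methyl group on C8. C8 is a stereocentre as drawn, and C6 is a methylene link between C8 and N7.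

What shape does the passage take? The transition state is endo, and the ring of the reacting atoms at the saddle point runs through N7, N1, N4, C8 and C6.

A bond's progress is the share made of its change in Wiberg bond order from end to end of the path; the energies, electronic, in the gas phase, at B3LYP-D3(BJ)/def2-SVP, count from the complex of the two partners. 14.9 kcal/mol up to the saddle point, -30.2 kcal/mol from end to end of the path. The saddle point in numbers: N7-C6 2.09 Å (bond order 0.43) and N4-C8 2.13 Å (bond order 0.35).

At the saddle point the two forming bonds have come 40% of their way on the mean; its class, 202 steps computed alike, has a median of 39%, with eight of ten from 34% to 42%: this step lies inside that span. Cut in two at their median reaction energy, -29.3 kcal/mol, these steps part so: the more downhill half has its saddle points at a median of 37%, the other half at 39%: in this class the bonds have come less far at the saddle points of the more downhill steps; this step is of the more downhill half. Its class beside two others computed alike, in the order of their median reaction energies; each gives that median and the median of how far the bonds have come at the saddle points: a 1,3-dipolar cycloaddition of a nitrile ylide to a nitrile, 32 steps: -57.0 kcal/mol, 23%; this step's class, 202 steps: -29.3 kcal/mol, 39%; a retro-hetero-Diels-Alder loss of sulfur dioxide from a sultine to a diene, 85 steps: +7.3 kcal/mol, 55%. In this step's class the bonds have come within 5 points of the class's median in eight of ten or more of the steps: so much to allow for on a next step of the class; less far the more downhill that next step is.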